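Let us put on the whiteboard what the forecaster could see, and what not. It had the two drawn structures, the list of bonds that change, the method and the medium. It had no number from any calculation.

The reactant is `C[C@H:2]([OH:1])[C@@:4]1(C)C[C@H:7]1C`, the product `C/[CH:2]=[C:4](/C)C[C@@H:7](C)[OH:1]`. We read the drawings ourselves. In the reactant O1 is a hydroxyl oxygen on C2, and C2 is attached to the ring carbon C4. C4 and C7 are two of the three atoms of a cyclopropane, and each of them bears a methyl group. In the product the three-membered ring is gone. C7-C4 breaks, C2-O1 breaks, and C7-O1 forms. C4-C2 rises to a double bond. The hydroxyl group sits on C7 in the product, and the chain is open. The reacting atoms O1, C2, C4 and C7 make up a ring of four atoms at the transition state.

Now the forecast. The forecaster pictured a single unimolecular step in which no reagent and no medium would help to carry charge. It reasoned that opening the small ring should help the product side and should take something off the barrier. It argued that a neutral hydroxyl migration coupled to carbon-carbon cleavage would demand much bond loosening before the new bonding could pay anything back. The forecaster concluded that the barrier would be high. On the geometry, the forecaster reasoned that both breaking bonds would be largely broken while the new carbon-oxygen bond was still forming. It expected the old carbon-oxygen bond and the ring carbon-carbon bond to be stretched to about the same degree. The forecaster judged that breaking and making would be comparably advanced, so it expected a central transition state.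

We turn to the calculation, geometry before energy. The saddle point shows 2.18 Å for C7-C4 and 2.01 Å for C2-O1 and 2.32 Å for C7-O1 at the transition state. For the electronic side we need a convention: by bond order is meant the Wiberg bond order in the IAO basis, by charge the IAO charge, at B3LYP-D3(BJ)/def2-SVP on the data set's geometries. The calculation gives a bond order of 0.34 for C7-C4 at the transition state and a bond order of 0.38 for C2-O1. For the new bond it gives a bond order of 0.35 for C7-O1, and for the bond opposite it a bond order of 1.46 for C4-C2. On how far each breaking bond has come: C7-C4 stands at 64% of its change in bond order, and C2-O1 stands at 61% of its change in bond order. On the forming bond: C7-O1 stands at 36% of its change in bond order. Breaking is thus further along than making, whereas the forecaster had judged that they would be comparably advanced. Across the set, the three forming and breaking bonds have made 54% of their change in bond order on average. The charge that the calculation puts on the migrating oxygen is -0.73 e on O1, with 0.06 e on C7.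

Now we need energies, and a word on how they are counted: what follows is electronic energy at B3LYP-D3/TZVP in the gas phase wherever nothing else is named, with each barrier counted from the reactant as the data set optimised it on its own. The energies are the RGD1 data set's own, at B3LYP-D3/TZVP; the set assigned the saddle point to this reaction with a trained classifier and reports no path followed from it at a DFT level; bond orders and charges are ours, at B3LYP-D3(BJ)/def2-SVP on the data set's geometries. The data set lists this step in the opposite direction: the side told here as the reactant is the one that it lists as the product, and the barrier told here is counted from the data set's own energies of the saddle point and of that side. The calculation gives a 73.3 kcal/mol barrier in electronic energy at B3LYP-D3/TZVP in the gas phase (above the reactant as the data set optimised it on its own). Between the two sides it gives a reaction energy of -9.8 kcal/mol in electronic energy at B3LYP-D3/TZVP in the gas phase (between the molecules of the two sides, each as the data set optimised it on its own). For the way back it gives an 83.1 kcal/mol reverse barrier in electronic energy at B3LYP-D3/TZVP in the gas phase (above the product as the data set optimised it on its own).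

We go through the items one at a time. On the ring bond: the blind forecast of 2.15 Å for C7-C4 at the transition state is 0.03 Å shorter than the calculated value and counts as a hit. On the old carbon-oxygen bond: the forecast of 2.10 Å for C2-O1 is 0.09 Å longer than the calculated value and counts as a hit. On the position of the saddle point: the blind forecast that the transition state would be central holds: this is a central transition state. On the height: the blind forecast of 52.0 kcal/mol for the barrier in electronic energy at B3LYP-D3/TZVP in the gas phase (above the reactant as the data set optimised it on its own) lies 21.3 kcal/mol under the calculated value.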